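The bonds to be made and broken stand in `COC(=O)[C@:5]12C[C@@H]([Se]C)[C@H:2]([CH:4]=[CH:7]1)[O:9][C:1]2=O>>COC(=O)[C:5]1=[CH:7][CH:4]=[CH:2][C@H]([Se]C)C1.O=[C:1]=[O:9]`: C5-C1 and C2-O9 break, and every other change is one of bond order. As drawn, from left to right, this step is a retro-Diels-Alder loss of carbon dioxide from the bicyclic adduct of a 2-pyrone and an alkene. The reactant `COC(=O)[C@:5]12C[C@@H]([Se]C)[C@H:2]([CH:4]=[CH:7]1)[O:9][C:1]2=O` is a bicyclic lactone with C5 and C2 as its bridgeheads, and three two-atom bridges run between them. One bridge is the lactone link, with the carbonyl carbon C1 on C5 and the ring oxygen O9 on C2. Another is the alkene, with C7 on C5 and C4 on C2, these two joined by a double bond. The third is saturated: a methylene group on C5 and, on C2, a carbon that bears a methylselanyl group. C5 carries a methyl ester group as its fourth substituent, and C2 carries a hydrogen as its fourth. The loss of C5-C1 and C2-O9 removes the whole lactone bridge from the bicycle, and that bridge departs as `O=[C:1]=[O:9]`. O9-C1 rises to a double bond. The six-membered carbocycle `COC(=O)[C:5]1=[CH:7][CH:4]=[CH:2][C@H]([Se]C)C1` remains. In this ring, C5-C7 and C4-C2 rise to double bonds and C7-C4 drops to a single bond, giving a conjugated ring diene. C5 now bears the ester group on a double bond, and C2 is a doubly bonded carbon with its one hydrogen. Counted from the reactant at its lowest located minimum: electronic energies, gas phase, geometries from B3LYP-D3(BJ)/def2-SVP throughout. At B3LYP-D3(BJ)/def2-SVP this step's barrier is 30.0 kcal/mol, at B3LYP-D3(BJ)/def2-TZVP 28.1 kcal/mol: a move by -1.9 kcal/mol. The 244 steps of its class computed alike show -2.4 kcal/mol in the median for that change, eight of ten between -3.0 kcal/mol and -1.9 kcal/mol: this step lies at the upper edge of that span. In eight of ten or more of these steps the class's median, added to the barrier at B3LYP-D3(BJ)/def2-SVP, gave the barrier at B3LYP-D3(BJ)/def2-TZVP to within 0.6 kcal/mol: on a next step of the class computed alike allow for that much. This step's own barriers, 30.0 kcal/mol at B3LYP-D3(BJ)/def2-SVP and 28.1 kcal/mol at B3LYP-D3(BJ)/def2-TZVP, differ by 1.9 kcal/mol; once the median is added the distance is 0.5 kcal/mol (the sum: 27.6 kcal/mol): within the allowance. This step is one of the 244 steps counted. This step's barrier is better taken from ωB97M-V/def2-TZVP, which on the same geometries gives 37.3 kcal/mol.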